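Start with nothing but the structures as drawn: `c1csc([C:7]#[N+:5][O-:1])c1.C/[CH:3]=[CH:4]/CC#N>>C[C@@H:3]1[C:7](c2cccs2)=[N:5][O:1][C@H:4]1CC#N`. C7 carries a thiophene ring and is bonded to N5, which in turn carries O1. On the other partner, the alkene carbon C3 bears a methyl group, and C4 bears a methylene group that ends in the cyano group. Two bonds must form, C7-C3 and O1-C4, while C3-C4 drops to a single bond and C7-N5 drops from a triple to a double bond. The product holds a five-membered ring made of C3, C7, N5, O1 and C4. The step drawn here, read from left to right, is a 1,3-dipolar cycloaddition of a nitrile oxide to an alkene.

How high is the barrier of this step? And when somebody quotes a single figure for it, what exactly has been counted, and from which starting point? A sceptic asks for the convention before accepting any figure: energies are given in electronic energy at ωB97M-V/def2-TZVP//B3LYP-D3(BJ)/def2-SVP in the gas phase and a barrier is counted from the separated molecules, unless something else is named. On that convention, the saddle point has a barrier that comes to 11.4 kcal/mol above the separated molecules, in electronic energy at ωB97M-V/def2-TZVP//B3LYP-D3(BJ)/def2-SVP in the gas phase.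

That figure belongs to a bare electronic surface, and molecules vibrate. Zero-point energy is the vibrational energy that a molecule retains even in its lowest state. What does the barrier look like once this term is included? The calculation finds a barrier that comes to 12.3 kcal/mol above the separated molecules, in electronic energy with zero-point energy at ωB97M-V/def2-TZVP//B3LYP-D3(BJ)/def2-SVP in the gas phase. The next kind of energy to check brings a barrier that comes to 11.8 kcal/mol above the separated molecules, in enthalpy at ωB97M-V/def2-TZVP//B3LYP-D3(BJ)/def2-SVP in the gas phase.

Does the free energy tell the same tale? For this kind of energy the saddle point has a barrier that comes to 25.4 kcal/mol above the separated molecules, in free energy (harmonic, 1 atm) at ωB97M-V/def2-TZVP//B3LYP-D3(BJ)/def2-SVP in the gas phase. A careful reader then asks how the low modes were handled, and the answer is a barrier that comes to 26.4 kcal/mol above the separated molecules, in free energy (low modes after Grimme, 1 atm) at ωB97M-V/def2-TZVP//B3LYP-D3(BJ)/def2-SVP in the gas phase. What about the standard state? With the harmonic treatment, the step has a barrier that comes to 23.5 kcal/mol above the separated molecules, in free energy (harmonic, 1 M) at ωB97M-V/def2-TZVP//B3LYP-D3(BJ)/def2-SVP in the gas phase. Beside it stands a barrier that comes to 24.5 kcal/mol above the separated molecules, in free energy (low modes after Grimme, 1 M) at ωB97M-V/def2-TZVP//B3LYP-D3(BJ)/def2-SVP in the gas phase.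

Every one of these figures starts from the separated molecules. Is that the only starting point worth asking about? The path also begins at a complex of the two partners, and the same saddle point then has a barrier that comes to 19.3 kcal/mol above the complex of the two partners, in electronic energy at ωB97M-V/def2-TZVP//B3LYP-D3(BJ)/def2-SVP in the gas phase. From that complex, the free-energy count comes to a barrier that comes to 21.8 kcal/mol above the complex of the two partners, in free energy (harmonic, 1 M) at ωB97M-V/def2-TZVP//B3LYP-D3(BJ)/def2-SVP in the gas phase. How far apart do the two zeros lie? Counted from the complex of the two partners the barrier in electronic energy at B3LYP-D3(BJ)/def2-SVP in the gas phase is 10.6 kcal/mol higher than counted from the separated molecules. The depth of the complex is no sharp number here: in a double-zeta basis close partners borrow each other's basis functions, and that lowers both the complex and the transition state by a few kcal/mol against the separated molecules.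

Where does the step lead? The path has a -42.6 kcal/mol reaction energy between the minima at the two ends of the path, in electronic energy at ωB97M-V/def2-TZVP//B3LYP-D3(BJ)/def2-SVP in the gas phase. The same path shows a -32.5 kcal/mol reaction energy between the minima at the two ends of the path, in electronic energy at B3LYP-D3(BJ)/def2-SVP in the gas phase.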